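`COC(OC)/[C:8](=[CH:2]/[CH:9]=[N:1]/C)[O:3][C:6](C)=O>>COC(OC)[C:8](/[CH:2]=[CH:9]\[N:1](C)[C:6](C)=O)=[O:3]`

`C/[N:1]=[CH:9]/[CH:2]=[C:8](/c1cccc(F)c1)[O:3][C:6](C)=O>>C[N:1](/[CH:9]=[CH:2]\[C:8](c1cccc(F)c1)=[O:3])[C:6](C)=O`

The two reactions shown share their class: either one, taken from left to right as drawn, is a 1,5-shift of an acyl group from oxygen to nitrogen.

The dimethoxymethyl member and the 3-fluorophenyl member share one chain of atoms, N1, C9, C2 and C8, with a methyl group on N1, and they share one acetyl group, whose carbonyl carbon is C6. On the left-hand side of each reaction, the chain has a double bond between N1 and C9 and another between C2 and C8, and the acetyl group is bonded through C6 to O3, which is singly bonded to C8. The right-hand side of each reaction is a ketone at C8 with the acetyl group on N1, so that N1 bears both the methyl group and C6. The right-hand side has the new bond N1-C6, and O3-C6 is lost. C9-C2 rises to a double bond, as does C8-O3, while N1-C9 and C2-C8 each drop to a single bond. The one group changed is the group on C8. In the dimethoxymethyl member it is a carbon bearing two methoxy groups and one hydrogen; in the 3-fluorophenyl member it is a benzene ring with its fluorine two ring positions from the carbon joined to C8. On both sides of each reaction, this group stands on C8, an atom whose bonds to O3 and C2 change. N1 and C6 lie further off.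

The structures of reactants and products were optimised once, at B3LYP-D3(BJ)/def2-SVP, and both levels use them; lower means further towards the negative; at 1.0 kcal/mol or less apart, two reaction energies are too close to call; a reaction energy is, for both members, the difference between the reactant and the product, each at its lowest located minimum, left-hand side subtracted from right-hand side; what is compared throughout is the electronic reaction energy in the gas phase.

At B3LYP/def2-SVP the reaction energy of the dimethoxymethyl member is -10.3 kcal/mol and that of the 3-fluorophenyl member -11.1 kcal/mol: a difference of 0.8 kcal/mol, too close to call.

At B3LYP-D3(BJ)/def2-SVP the dimethoxymethyl member shows a reaction energy of -9.6 kcal/mol, the 3-fluorophenyl member one of -12.4 kcal/mol; the two differ by 2.8 kcal/mol, with the 3-fluorophenyl member the lower.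

On paper, the 3-fluorophenyl member's reaction forwards and the dimethoxymethyl member's backwards add up to an exchange, whose energy is the 3-fluorophenyl member's reaction energy less the dimethoxymethyl member's.

Putting B3LYP-D3(BJ)/def2-SVP in place of B3LYP/def2-SVP shifts the dimethoxymethyl member's reaction energy by +0.7 kcal/mol and the 3-fluorophenyl member's by -1.3 kcal/mol; with its sign, the difference is -0.8 kcal/mol before and -2.8 kcal/mol after the change, 2.0 kcal/mol apart.

Within the class (170 counted pairs from 149 reactions), the median shift of a reaction energy is 2.9 kcal/mol in size, the median change of a difference 0.6 kcal/mol; eight in ten differences change by 2.2 kcal/mol or less; a lower member is named at B3LYP/def2-SVP in 112 pairs; at B3LYP-D3(BJ)/def2-SVP that member stays lower in 101, gives way in none, and the call is too close in 11; the pairs counted for the class include this pair.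

For a pair of the class that was not counted, estimate the difference at B3LYP-D3(BJ)/def2-SVP by the one at B3LYP/def2-SVP; eight times out of ten the two lie within 2.2 kcal/mol; of the 112 ranked pairs the ranking survives in 101; one reaction energy alone shifts by 2.9 kcal/mol in the median, at least double the 0.6 kcal/mol of a difference; the 2.2 kcal/mol reflects how the differences scatter, not how accurate either level is.

This pair's own difference changes by 2.0 kcal/mol between the two settings, within the rule's 2.2 kcal/mol; at B3LYP/def2-SVP no lower member can be named, while at B3LYP-D3(BJ)/def2-SVP the 3-fluorophenyl member lies lower.

How often such an estimate holds was counted on some computed cases of the class; for further cases it may hold less often.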